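`Cl[C:2]#[N+:5][O-:9].C[C@H](Br)[CH:8]=[O:4]`

Chlorine sits directly on C2, the carbon of the nitrile oxide, and a carbon bearing bromine, a methyl group and a hydrogen sits directly on C8, the carbonyl carbon of the aldehyde, in `Cl[C:2]#[N+:5][O-:9].C[C@H](Br)[CH:8]=[O:4]>>C[C@H](Br)[C@H:8]1[O:9][N:5]=[C:2](Cl)[O:4]1`. The step drawn here, read from left to right, is a 1,3-dipolar cycloaddition of a nitrile oxide to a carbonyl group. Take the left molecule, `Cl[C:2]#[N+:5][O-:9]`. Its chain runs from the chlorine through C2 and N5 to O9. C2 is joined to N5 by a triple bond, N5 carries a formal positive charge, O9 carries a formal negative charge, and C2 bears nothing beyond chlorine and N5. The right molecule, `C[C@H](Br)[CH:8]=[O:4]`, is neutral and carries no formal charge. Its C8 has a double bond to O4 and one hydrogen. The carbon next to C8 is a stereocentre with bromine, methyl and hydrogen on it; it stands outside the bonds that change, and it is drawn with one configuration on both sides of the arrow. Each end of the nitrile oxide meets one atom of the carbonyl group. Two bonds form: C2-O4 and O9-C8. C2-N5 drops to a double bond, and O4-C8 drops to a single bond. The formal charges on N5 and O9 are gone in the drawn product, `C[C@H](Br)[C@H:8]1[O:9][N:5]=[C:2](Cl)[O:4]1`. What is new there is a five-membered ring of C8, O9, N5, C2 and O4. C2 now bears chlorine, O4 and a double bond to N5, while C8 bears hydrogen, O4, O9 and the carbon with the bromine. C8 is a second stereocentre, drawn with one configuration. Barriers from the separated molecules, in electronic energy, in the gas phase, on geometries optimised at B3LYP-D3(BJ)/def2-SVP. The barrier of this step: 10.9 kcal/mol at B3LYP/def2-SVP; 5.3 kcal/mol at B3LYP-D3(BJ)/def2-SVP; the move, -5.6 kcal/mol. The 42 steps of its class computed alike show -5.4 kcal/mol in the median for that change, eight of ten between -6.5 kcal/mol and -4.8 kcal/mol: this step lies inside that span. In eight of ten or more of these steps the class's median, added to the barrier at B3LYP/def2-SVP, gave the barrier at B3LYP-D3(BJ)/def2-SVP to within 1.1 kcal/mol: on a next step of the class computed alike allow for that much. On this step itself 10.9 kcal/mol with the median added gives 5.5 kcal/mol, 0.2 kcal/mol from the 5.3 kcal/mol at B3LYP-D3(BJ)/def2-SVP: within that allowance; without the median added the miss is 5.6 kcal/mol; this step is one of the 42 steps counted.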